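`Cl[C:12]1=[CH:1][CH:2]=[CH:11][CH2:6][CH2:4]1.Cl[C:7]#[CH:5]`

The ring carries a chlorine on C12, and the alkyne carries a chlorine on C7. The hydrogens that have to move stand on two neighbouring ring carbons: H4 on C4, which is bonded to the chlorine-bearing C12, and H6 on C6, which is bonded to C11. The other alkyne carbon, C5, bears one hydrogen of its own. The reaction as drawn is `Cl[C:12]1=[CH:1][CH:2]=[CH:11][CH2:6][CH2:4]1.Cl[C:7]#[CH:5]>>Cl[c:12]1[cH:1][cH:2][cH:11][cH:6][cH:4]1.Cl[CH:7]=[CH2:5]`. The step drawn here, read from left to right, is a transfer of two hydrogens from a cyclohexadiene to an alkyne, drawn as one step. Two bonds to hydrogen break, H6-C6 and C4-H4, and two form, H6-C5 and H4-C7. The hydrogen from the carbon beside the chlorine-bearing ring carbon thus ends on the chlorine-bearing alkyne carbon. The six-membered ring ends as a benzene ring, and the triple bond of the alkyne ends as a double bond.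

The saddle point of this step and the minima on both sides were optimised at B3LYP-D3(BJ)/def2-SVP in the gas phase, and each other level is a single point on those geometries. How high is the barrier at the level of the geometry, and what does it come to at the others? What reaction energy does each level give? Unless something else is named, an energy here is an electronic energy at B3LYP-D3(BJ)/def2-SVP in the gas phase and a barrier is counted from the separated molecules. The calculation gives the step a barrier that comes to 21.7 kcal/mol in electronic energy above the separated molecules at B3LYP-D3(BJ)/def2-SVP in the gas phase. The series of single points opens with a barrier that comes to 29.0 kcal/mol in electronic energy above the separated molecules at B3LYP/6-31G(d)//B3LYP-D3(BJ)/def2-SVP in the gas phase. Beside it stands a barrier that comes to 27.3 kcal/mol in electronic energy above the separated molecules at B3LYP/def2-SVP//B3LYP-D3(BJ)/def2-SVP in the gas phase. The three remaining levels share one basis set, and the first of them yields a barrier that comes to 33.0 kcal/mol in electronic energy above the separated molecules at M06-2X/def2-TZVP//B3LYP-D3(BJ)/def2-SVP in the gas phase. Next comes a barrier that comes to 31.0 kcal/mol in electronic energy above the separated molecules at ωB97X-D/def2-TZVP//B3LYP-D3(BJ)/def2-SVP in the gas phase. The series closes with a barrier that comes to 32.8 kcal/mol in electronic energy above the separated molecules at ωB97M-V/def2-TZVP//B3LYP-D3(BJ)/def2-SVP in the gas phase.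

Now the reaction energies, level by level in the same order. The geometry's own level assigns the step a -59.5 kcal/mol reaction energy in electronic energy between the separate, relaxed molecules of the two sides at B3LYP-D3(BJ)/def2-SVP in the gas phase. The single points begin with a -61.8 kcal/mol reaction energy in electronic energy between the separate, relaxed molecules of the two sides at B3LYP/6-31G(d)//B3LYP-D3(BJ)/def2-SVP in the gas phase, and next stands a -59.6 kcal/mol reaction energy in electronic energy between the separate, relaxed molecules of the two sides at B3LYP/def2-SVP//B3LYP-D3(BJ)/def2-SVP in the gas phase. On the shared basis set, the computed values open with a -54.9 kcal/mol reaction energy in electronic energy between the separate, relaxed molecules of the two sides at M06-2X/def2-TZVP//B3LYP-D3(BJ)/def2-SVP in the gas phase. Then comes a -56.8 kcal/mol reaction energy in electronic energy between the separate, relaxed molecules of the two sides at ωB97X-D/def2-TZVP//B3LYP-D3(BJ)/def2-SVP in the gas phase. The series ends with a -55.9 kcal/mol reaction energy in electronic energy between the separate, relaxed molecules of the two sides at ωB97M-V/def2-TZVP//B3LYP-D3(BJ)/def2-SVP in the gas phase.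

How far does each barrier stand from the one at the level of the geometry? From B3LYP-D3(BJ)/def2-SVP to B3LYP/6-31G(d)//B3LYP-D3(BJ)/def2-SVP the barrier, counted from the separated molecules, rises by 7.3 kcal/mol; both barriers are in electronic energy in the gas phase. As for the dispersion term, at B3LYP-D3(BJ)/def2-SVP, in electronic energy, the D3(BJ) dispersion term lowers the barrier, counted from the separated molecules, by 5.6 kcal/mol. On the shared basis set, from B3LYP-D3(BJ)/def2-SVP to M06-2X/def2-TZVP//B3LYP-D3(BJ)/def2-SVP the barrier, counted from the separated molecules, rises by 11.3 kcal/mol; both barriers are in electronic energy in the gas phase. Then, from B3LYP-D3(BJ)/def2-SVP to ωB97X-D/def2-TZVP//B3LYP-D3(BJ)/def2-SVP the barrier, counted from the separated molecules, rises by 9.3 kcal/mol; both barriers are in electronic energy in the gas phase. Finally, from B3LYP-D3(BJ)/def2-SVP to ωB97M-V/def2-TZVP//B3LYP-D3(BJ)/def2-SVP the barrier, counted from the separated molecules, rises by 11.1 kcal/mol; both barriers are in electronic energy in the gas phase.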